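At the reactant end of the path, before any bond has started to change, the molecule is a single open chain, and the step as drawn is `F/[CH:4]=[CH:9]/COC/[CH:8]=[CH:2]/[CH:3]=[CH2:5]>>F[C@@H:4]1[CH2:5][CH:3]=[CH:2][C@@H:8]2COC[C@H:9]21`. As drawn, from left to right, this step is an intramolecular Diels-Alder reaction. The chain falls into three parts. At one end lies a conjugated diene, the four carbons C5, C3, C2 and C8 in a row, with the double bonds C5-C3 and C2-C8 joined through the single bond C3-C2. At the other end lies the double bond C4-C9. Between them runs a tether of three atoms, a methylene group, an ether oxygen and a second methylene group, which links C8 to C9. Diene and alkene therefore belong to one molecule. C5 is an unsubstituted methylene end with two hydrogens. C3 and C2 each carry one hydrogen and no other group. C8 carries one hydrogen and a tether methylene, and C9 carries one hydrogen and the other tether methylene. C4 carries one hydrogen and the fluorine atom, the only halogen in the molecule. The oxygen is bonded to neither C8 nor C9: one methylene stands between it and each of them. Across C4-C9, the fluorine and the tether are drawn on opposite sides of the double bond. Two bonds form: C5-C4 joins the methylene end of the diene to the fluorine-bearing carbon, and C8-C9 joins the two tether-bearing carbons. Four bonds change order in the same step, and none is lost. C3-C2 rises to a double bond. C5-C3 drops to a single bond, C2-C8 drops to a single bond, and C4-C9 drops to a single bond. The product has two rings that share C8-C9. One is six-membered, made of C4, C5, C3, C2, C8 and C9, and its sole remaining double bond is C3-C2. The other is five-membered, made of C8, C9, the two methylene groups and the oxygen. The fluorine remains on C4, now a saturated ring carbon bonded to C5 and C9. The product is drawn with a defined configuration at C4, C8 and C9. Counted from the minimum at the reactant end of the path, the energies are electronic, at B3LYP-D3(BJ)/def2-SVP in the gas phase; how far a bond has come is measured by the share made of its change in Wiberg bond order from end to end of the path. The step has a barrier of 23.6 kcal/mol and a reaction energy of -37.8 kcal/mol. The saddle point in numbers: C5-C4 2.31 Å (bond order 0.33) and C8-C9 2.19 Å (bond order 0.33). The 166 steps of its class, computed alike, have a median of 35% for how far the two forming bonds have come at the saddle point, and eight of ten lie between 33% and 38%; here it is 34% on the mean: this step lies at the lower edge of that span, within a point of its end. Halved at the median of their reaction energies, -36.3 kcal/mol, these steps show a median of 34% at the saddle points of the more downhill half and of 37% in the other half: in this class the bonds have come less far at the saddle points of the more downhill steps; this step is of the more downhill half. Its class beside two others computed alike, in the order of their median reaction energies; each gives that median and the median of how far the bonds have come at the saddle points: this step's own class, 166 steps: -36.3 kcal/mol, 35%; 37 steps of the kind a transfer of two hydrogens from formic acid to an imine, drawn as one step: -17.3 kcal/mol, 50%; 44 steps of the kind a loss of carbon dioxide from a 1,3,4-oxathiazol-2-one to a nitrile sulfide: +8.6 kcal/mol, 62%. A next step of this step's class has 3 points to allow for around the class's median: eight of ten or more of its steps keep within that; less far the more downhill that next step is.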